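Notes to self on the ring closure of `[CH2:5]=[CH:3]/[CH:9]=[CH:8]\[CH:2]=[CH:1]\N1CCCC1` to `[CH:9]1=[CH:3][CH2:5][C@@H:1](N2CCCC2)[CH:2]=[CH:8]1`. Start with what sits where. C1 carries the pyrrolidine nitrogen, and C5 is a plain methylene end. Between them runs the chain C2, C8, C9, C3. The C5-C1 bond forms, and nothing breaks. In the drawing C5-C3, C9-C8 and C2-C1 each drop to a single bond. C3-C9 and C8-C2 each rise to a double bond. The product has a six-membered carbon ring, with the nitrogen now on a saturated carbon.

The forecaster reasoned that trading a pi bond for a sigma bond should release energy. It reasoned that the nitrogen lone pair would be conjugated with the open chain only, so the saturated carbon of the product should take away part of that release. For the barrier, the forecaster expected the extended chain to need coiling before its ends could meet, and it thought that this cost would be part of the climb. It also thought the amino group would mildly assist the closure, so the barrier should lie a little below that of a bare triene.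

Convention before any energy: the level is ωB97M-V/def2-TZVP//B3LYP-D3(BJ)/def2-SVP in the gas phase and the energies are given in electronic energy, unless something else is named; a barrier is counted from the reactant at its lowest located minimum. In that convention the calculation gives a 28.9 kcal/mol barrier in electronic energy above the reactant at its lowest located minimum at ωB97M-V/def2-TZVP//B3LYP-D3(BJ)/def2-SVP in the gas phase. Regarding this climb, the blind forecast of 28.0 kcal/mol for the barrier in electronic energy above the reactant at its lowest located minimum at ωB97M-V/def2-TZVP//B3LYP-D3(BJ)/def2-SVP in the gas phase was 0.9 kcal/mol too low, which counts as a hit. The blind forecast of -13.0 kcal/mol for the reaction energy in electronic energy between the separate, relaxed molecules of the two sides at ωB97M-V/def2-TZVP//B3LYP-D3(BJ)/def2-SVP in the gas phase was 3.4 kcal/mol too low.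

Now the other ways to quote one and the same saddle point. Zero-point energy is the vibrational energy that a molecule keeps even in its lowest vibrational state. With it included, the result is a 28.6 kcal/mol barrier in electronic energy with zero-point energy above the reactant at its lowest located minimum at ωB97M-V/def2-TZVP//B3LYP-D3(BJ)/def2-SVP in the gas phase. The thermal terms come next and yield a 27.8 kcal/mol barrier in enthalpy above the reactant at its lowest located minimum at ωB97M-V/def2-TZVP//B3LYP-D3(BJ)/def2-SVP in the gas phase. The harmonic treatment then leads to a 29.7 kcal/mol barrier in free energy (harmonic, 1 atm) above the reactant at its lowest located minimum at ωB97M-V/def2-TZVP//B3LYP-D3(BJ)/def2-SVP in the gas phase. As for the step from the starting kind, going from electronic energy to free energy (harmonic, 1 atm) at B3LYP-D3(BJ)/def2-SVP in the gas phase moves the barrier, counted from the reactant at its lowest located minimum, by 0.8 kcal/mol, which counts as about the same. Changing both the handling of the low modes and the standard state leaves a 29.6 kcal/mol barrier in free energy (low modes after Grimme, 1 M) above the reactant at its lowest located minimum at ωB97M-V/def2-TZVP//B3LYP-D3(BJ)/def2-SVP in the gas phase.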